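The groups on and next to the reacting atoms can be read directly from the reaction as drawn, `C/[N:3]=[N+:6](\C)[N-:9]c1cc(F)cc(F)c1.[CH:5]#[CH:2]>>C[N:3]1[N:6](C)[N:9](c2cc(F)cc(F)c2)[CH:2]=[CH:5]1`. The azimine `C/[N:3]=[N+:6](\C)[N-:9]c1cc(F)cc(F)c1` is a chain of three nitrogen atoms, N3, N6 and N9. Its terminus N3 carries a methyl group, and N6, the central atom, carries a second methyl group and the formal positive charge. The other terminus, N9, holds the formal negative charge and is bonded to a phenyl ring with two fluorine atoms; each fluorine stands meta to the ring carbon bonded to N9. The alkyne `[CH:5]#[CH:2]` offers C5 and C2, joined by a triple bond, and each of these two atoms carries a single hydrogen and no other group.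

The drawn product `C[N:3]1[CH:5]=[CH:2][N:9](c2cc(F)cc(F)c2)[N:6]1C` is a five-membered ring of three nitrogen atoms and two carbon atoms, and it bears no formal charge. The two methyl groups and the fluorinated ring stay on the nitrogen atoms that held them. Two bonds form, N3-C5 and N9-C2, so each terminus of the nitrogen chain ends up joined to one alkyne carbon. N3-N6 drops to a single bond, and C5-C2 drops to a double bond.

As drawn, from left to right, this step is a 1,3-dipolar cycloaddition of an azimine to an alkyne.

Energies are given in electronic energy at B3LYP-D3(BJ)/def2-SVP in the gas phase, unless something else is named, and a barrier is counted from the complex of the two partners. Charges are IAO charges and bond orders are Wiberg bond orders in the IAO basis.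

The atoms to watch along the path are N3 and C5 on one side of the forming ring and N9 and C2 on the other. In the calculation, 25% into the stretch of the path in which the bonds change, the electronic energy at B3LYP-D3(BJ)/def2-SVP in the gas phase stands at 14.9 kcal/mol above the complex of the two partners; N3-C5 is 2.22 Å long (bond order 0.21), N9-C2 is 2.40 Å long (0.15).

Where does the transition state lie? The transition state comes at 39% of the stretch of the path in which the bonds change. Judged by how far the bond changes have come, the transition state is early.

How high does it stand? The computed saddle point carries a 17.3 kcal/mol barrier in electronic energy above the complex of the two partners at B3LYP-D3(BJ)/def2-SVP in the gas phase. Beside that value the calculation places a 19.6 kcal/mol barrier in electronic energy above the complex of the two partners at ωB97M-V/def2-TZVP//B3LYP-D3(BJ)/def2-SVP in the gas phase. Along the path the bonds change in one stage.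

How long are N3-C5 and N9-C2 towards the close of the stretch in which the bonds change? 96% into the stretch of the path in which the bonds change, the electronic energy at B3LYP-D3(BJ)/def2-SVP in the gas phase stands at 33.7 kcal/mol below the complex of the two partners; N3-C5 is 1.43 Å long (bond order 1.09), N9-C2 is 1.61 Å long (0.91). At 96% of that stretch the path is not yet at its end: the energy there lies 12.6 kcal/mol above the minimum at the product end of the path. The step as a whole comes to a -46.3 kcal/mol reaction energy in electronic energy between the minima at the two ends of the path at B3LYP-D3(BJ)/def2-SVP in the gas phase.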